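Each reacting atom carries its groups in plain view in `C/[N+:10]([CH2-:9])=[CH:1]/[C:5](C)=[O:6].c1cncc([C:8]#[CH:7])c1>>C[N:10]1[CH2:9][C:8](c2cccnc2)=[CH:7][C@H:1]1[C:5](C)=[O:6]`. As drawn, from left to right, this step is a 1,3-dipolar cycloaddition of an azomethine ylide to an alkyne. In the ylide, N10 bears a formal positive charge and a methyl group, with a double bond to C1 and a single bond to C9. C9 is a methylene end with a formal negative charge. C1 carries one hydrogen and the acetyl group, whose carbonyl carbon C5 is bonded to O6 and to a methyl group. The alkyne has a triple bond between C7 and C8. C7 is its terminal carbon and bears one hydrogen; C8 bears a pyridine ring, joined through the ring carbon meta to the ring nitrogen. Two bonds form: C1-C7 joins the acetyl-bearing end of the ylide to the hydrogen-bearing alkyne carbon, and C9-C8 joins the methylene end to the pyridine-bearing alkyne carbon. In the product, C7-C8 is a double bond, and N10 has three single bonds: to C1, to C9 and to its methyl group. The product carries no formal charge. The new ring has five atoms, in the order N10, C9, C8, C7, C1. In the product, C1 bears four different substituents, namely N10, C7, the acetyl group and hydrogen, and it is drawn with one defined configuration. Barriers are heights above the separated molecules; the geometries are those optimised in the gas phase, and a solvent model enters by single-point energies on them; barriers are told in electronic energy, at B3LYP-D3(BJ)/def2-SVP. From the gas phase to a conductor-like polarizable continuum model of toluene this step's barrier goes from 2.3 kcal/mol to 3.7 kcal/mol; the shift with the change of medium is +1.4 kcal/mol. Looking at all 142 counted steps of this class, this change of medium moves the barrier by +1.4 kcal/mol in the median; +1.0 kcal/mol to +1.7 kcal/mol covers eight of ten steps; this step, itself counted, lies within that span. When a further step of the class is taken up, the barrier in the gas phase plus 1.4 kcal/mol serves as the estimate of the one in the conductor-like model of toluene; that estimate has a margin of 0.4 kcal/mol, the farthest that the span runs from its median; the margin is as wide as the shift scatters in the class and says nothing of a model's accuracy. For the step at hand, 2.3 kcal/mol plus 1.4 kcal/mol gives 3.7 kcal/mol, the very value computed in the conductor-like model of toluene, to the tenth; the barrier in the gas phase, left as it is, lies 1.4 kcal/mol from the value computed in the conductor-like model of toluene.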